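Look at `CC[C@@:1]1(CC#N)[CH2:5][C:8](=O)[O:3]1` with me. You have a four-membered ring of C1, C5, C8 and O3, with an ethyl and a cyanomethyl group on C1 and a carbonyl oxygen on C8. This one ring can come apart in two ways, and each way cuts two ring bonds that share no atom. What differs between the two? Exactly which pair goes.

One way is the loss of carbon dioxide, `CC[C@@:1]1(CC#N)[CH2:5][C:8](=O)[O:3]1>>CC[C:1](CC#N)=[CH2:5].O=[C:8]=[O:3]`. Here C5-C8 breaks and C1-O3 breaks. C1-C5 rises to a double bond, and O3-C8 rises to a double bond. You are left with the alkene `C=C(CC)CC#N` beside `O=C=O`.

The other way is the loss of a ketene, `CC[C@:1]1(CC#N)[CH2:5][C:8](=O)[O:3]1>>CC[C:1](CC#N)=[O:3].O=[C:8]=[CH2:5]`. The reactant is drawn here as the mirror image of the one above, but either enantiomer can take either path. Now the other pair goes: C5-C1 breaks and O3-C8 breaks. C5-C8 rises to a double bond, and C1-O3 rises to a double bond. You are left with the ketone `CCC(=O)CC#N` beside the ketene itself, `C=C=O`. Notice the swap: every ring bond that breaks on one path rises to a double bond on the other.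

That leaves you with three questions. How long are the breaking bonds at each transition state? How high is each barrier above the shared reactant? And what do the four ring atoms carry in charge? One word on the charges you will meet: the bond orders are of Wiberg's kind, in the IAO basis and the charges are IAO charges, at B3LYP-D3(BJ)/def2-SVP.

Begin with the pair C5-C8 and C1-O3. The optimised structure has 1.78 Å for C5-C8 and 2.18 Å for C1-O3 at the transition state of the loss of carbon dioxide path. Then take the pair C5-C1 and O3-C8, where the calculation finds 2.23 Å for C5-C1 and 1.81 Å for O3-C8 at the transition state of the loss of a ketene path.

How high do you have to go on each path? You need the zero for that: barriers are counted from the reactant at its lowest located minimum; unless something else is named they are given in electronic energy, in the gas phase, at ωB97M-V/def2-TZVP//B3LYP-D3(BJ)/def2-SVP. Now the answer. Going from the loss of a ketene path to the loss of carbon dioxide path lowers the barrier in electronic energy above the reactant at its lowest located minimum at ωB97M-V/def2-TZVP//B3LYP-D3(BJ)/def2-SVP in the gas phase by 17.5 kcal/mol, from 58.3 kcal/mol to 40.8 kcal/mol. On these two barriers, the loss of carbon dioxide path is favoured over the loss of a ketene path, of the paths computed. The geometry optimisations carry energies of their own, and the barrier in electronic energy above the reactant at its lowest located minimum at B3LYP-D3(BJ)/def2-SVP in the gas phase on the loss of a ketene path, 54.2 kcal/mol, is higher than that on the loss of carbon dioxide path, 35.8 kcal/mol.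

What about the products, set against the reactant? The reaction energy in electronic energy between the separate, relaxed molecules of the two sides at ωB97M-V/def2-TZVP//B3LYP-D3(BJ)/def2-SVP in the gas phase on the loss of a ketene path, 29.5 kcal/mol, is higher than that on the loss of carbon dioxide path, -5.8 kcal/mol.

Now look inside the two transition states, one question at a time. Where does each stand along its path? The transition state of the loss of carbon dioxide path is central, while the transition state of the loss of a ketene path is late. Do the two breaking bonds keep pace with each other? C1-O3 is further along than C5-C8 at the transition state of the loss of carbon dioxide path, while C5-C1 and O3-C8 are about equally far along at the transition state of the loss of a ketene path.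

Then the charges, atom by atom. Take O3, the ring oxygen. On one path it leaves with C8, and on the other it stays with C1. What does it carry at each saddle point? The charge on O3 at the transition state of the loss of carbon dioxide path, -0.54 e, is more negative than that at the transition state of the loss of a ketene path, -0.44 e. C8 ends up in the small molecule on both paths. What do you find there? The charge on C8 at the transition state of the loss of a ketene path, 0.48 e, is more negative than that at the transition state of the loss of carbon dioxide path, 0.58 e. C5 goes with C1 on one path and with C8 on the other. And its charge? The charge on C5 at the transition state of the loss of carbon dioxide path, -0.38 e, is more positive than that at the transition state of the loss of a ketene path, -0.46 e. That leaves C1, which holds the ethyl and cyanomethyl groups and ends up in the molecule with the cyano group on both paths. The charge on C1 at the transition state of the loss of a ketene path, 0.38 e, is more positive than that at the transition state of the loss of carbon dioxide path, 0.27 e.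

Does the charge on C1 at the transition state go along with the barrier here?

In this pair the lower barrier in electronic energy above the reactant at its lowest located minimum at ωB97M-V/def2-TZVP//B3LYP-D3(BJ)/def2-SVP in the gas phase goes with the less positive charge on C1 at the transition state.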